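`C[C:9](C)=[CH:5]O.N[CH:7]=[O:1]`

Read off the drawing, two methyl groups sit on C9 of the enol and a hydroxyl group and a hydrogen sit on C5, its neighbour across the carbon-carbon double bond, while an amino group and a hydrogen sit on C7 of formamide, the carbon that carries O1: `C[C:9](C)=[CH:5]O.N[CH:7]=[O:1]>>C[C:9]1(C)[O:1][CH:7](N)[CH:5]1O`. In this step, as in every member of its class, a carbon-carbon bond forms, a carbon-oxygen bond forms, a carbon-carbon double bond becomes a single bond and a carbon-oxygen double bond becomes a single bond; the members are steps that start from two molecules, all from a public data set and recomputed here. In the steps of one class the same bonds change and the same ones share an atom; the members have at most 10 non-hydrogen atoms. Both molecules are open chains as drawn. The enol `C[C:9](C)=[CH:5]O` offers the double bond between C9 and C5, and formamide `N[CH:7]=[O:1]` offers the double bond between C7 and O1. Each end of the first double bond takes a new partner from the second: C5 takes the carbon C7, and C9 takes the oxygen O1. C5-C7 forms, and C9-O1 forms in the same step. C9-C5 drops to a single bond, and C7-O1 drops to a single bond. The new feature of the product `C[C:9]1(C)[O:1][CH:7](N)[CH:5]1O` is a four-membered ring of three carbons and one oxygen. In it O1 bears C7 and C9, C9 bears its two methyl groups, C5 bears the hydroxyl group and a hydrogen, and C7 bears the amino group and a hydrogen. In this class two molecules meet at the saddle point; its barriers here are measured from the separated molecules, at B3LYP-D3(BJ)/def2-SVP, gas phase, on that level's own geometries and harmonic frequencies. No vibration is ever at rest; what all of them keep at absolute zero is the zero-point energy, and its change enters the barrier. A correction of +0.8 kcal/mol leads from this step's barrier of 51.3 kcal/mol in electronic energy to 52.1 kcal/mol with zero-point energy. Four in five of 181 counted steps of the class show a correction from +0.1 kcal/mol to +2.0 kcal/mol, median +1.0 kcal/mol; this step's correction lies inside that range. A margin of 1.0 kcal/mol around the electronic barrier plus 1.0 kcal/mol took in at least four in five of these steps: keep it for a further step. Tried on this step: 51.3 kcal/mol and 1.0 kcal/mol add up to 52.3 kcal/mol; the calculation gives 52.1 kcal/mol: 0.2 kcal/mol off, inside the margin.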